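Notes for later, on one step. The forecaster saw the structures, the bonds that change, the level, the medium and what was asked, and it saw no number of the calculation. The step as drawn: `C[Si:9](C)(c1ccc([N+](=O)[O-])cc1)[CH2:5][C:3]#[N:4]>>C[Si:9](C)(c1ccc([N+](=O)[O-])cc1)[N:4]=[C:3]=[CH2:5]`. The step drawn here, read from left to right, is a 1,3 shift of silicon from carbon to nitrogen in alpha-silyl nitriles.

Reading the left side: Si9 carries two methyl groups, a para-nitrophenyl ring and the methylene carbon C5. C5 is joined to C3, and C3 is triple-bonded to N4. Reading the right side: Si9 is bonded to N4, and N4, C3 and C5 form a chain with two double bonds. The two methyl groups and the ring stay on Si9 throughout. Two bonds are drawn as changing at silicon: Si9-N4 forms and Si9-C5 breaks. Within the chain, C5-C3 gains double-bond character and C3-N4 drops to a double bond.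

The forecaster thought that silicon could expand its coordination. It pictured a transition state with Si9 bound to both C5 and N4 at once. The forecaster reasoned that the para-nitrophenyl ring would make silicon more electrophilic and readier to take up the nitrogen lone pair. That should lower the barrier somewhat. The forecaster expected a price all the same for the four-center geometry and for the partial loss of the silicon-carbon bond. The forecaster judged that a ketenimine should be less stable than a nitrile, and that the new silicon-nitrogen bond should be stronger than the silicon-carbon bond lost. It concluded that the step should be close to thermoneutral. The forecaster reasoned that such a step should have a central transition state. The forecaster expected Si9-C5 and Si9-N4 both to be stretched at that point, and it guessed a value for each. The forecaster guessed a value for the barrier as well.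

Now to the calculation, energies first. Unless something else is named, an energy here is a free energy (harmonic, 1 atm) at ωB97X-D/def2-TZVP on geometries from B3LYP-D3(BJ)/def2-SVP in the gas phase and a barrier is counted from the reactant at its lowest located minimum. The climb over the saddle point comes with a 53.8 kcal/mol barrier in free energy (harmonic, 1 atm) above the reactant at its lowest located minimum at ωB97X-D/def2-TZVP//B3LYP-D3(BJ)/def2-SVP in the gas phase. The blind forecast of 36.0 kcal/mol for the barrier in free energy (harmonic, 1 atm) above the reactant at its lowest located minimum at ωB97X-D/def2-TZVP//B3LYP-D3(BJ)/def2-SVP in the gas phase turned out 17.8 kcal/mol too low. For the whole step the calculation has a reaction energy that comes to 6.6 kcal/mol in free energy (harmonic, 1 atm) between the reactant and the product, each at its lowest located minimum at ωB97X-D/def2-TZVP//B3LYP-D3(BJ)/def2-SVP in the gas phase. At this level the step is more uphill than the forecaster's guess of close to thermoneutral.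

Next, the geometry, starting with the bond that breaks. It begins with an Si9-C5 distance of 1.92 Å at the reactant end of the path, and next comes an Si9-C5 distance of 2.44 Å at the transition state. The forecast of 2.25 Å for Si9-C5 turned out 0.19 Å too short. The forming bond is heading for an Si9-N4 distance of 1.77 Å at the product end of the path, and on the way there stands an Si9-N4 distance of 2.30 Å at the transition state. The forecast of 2.05 Å for Si9-N4 turned out 0.25 Å too short.

For the bonding, by bond order is meant the Wiberg bond order in the IAO basis, by charge the IAO charge, at B3LYP-D3(BJ)/def2-SVP. The two bonds at silicon show Si9-C5 with a bond order of 0.24 at the transition state and Si9-N4 with a bond order of 0.20. Along the chain the optimised structure has C5-C3 with a bond order of 1.30 and C3-N4 with a bond order of 2.35.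

What about the charges on the atoms involved? Si9 carries a charge of 1.11 e on Si9 at the reactant end of the path, then a charge of 1.24 e on Si9 at the transition state. N4 carries a charge of -0.25 e on N4 at the reactant end of the path, then a charge of -0.37 e on N4 at the transition state. C5 carries a charge of -0.56 e on C5 at the reactant end of the path, then a charge of -0.55 e on C5 at the transition state.

Last question for these notes: how far has each bond come at the saddle point? Si9-C5 stands at 73% of its change in bond order, and Si9-N4 stands at 23% of its change in bond order. Si9-C5 is further along than Si9-N4 at the transition state. The path has a single stage. On average the two forming and breaking bonds stand at 48% of their change in bond order at the transition state, alongside a synchronicity of 0.47 at the transition state. The blind forecast that the transition state would be central holds: this is a central transition state.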